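Which end of the bromine-bearing molecule goes to which alkene carbon, and how high is the barrier for each way round?

Start with the molecules as drawn, `Br[C:9]#[N+:8][O-:7]` and `C[C:1](C)=[CH:2]c1ccccc1`. The first is a chain of three heavy atoms plus bromine. C9 carries the bromine, N8 stands in the middle with a formal positive charge, and O7 sits at the far end with a formal negative charge. In the second molecule, C1 carries two methyl groups, C2 carries one hydrogen and the phenyl group, and a double bond joins the two.

C9 and O7 each take one alkene carbon, so a five-membered ring closes and two pairings are possible. In each pairing two bonds form, C1-C2 drops to a single bond, and N8-C9 drops from a triple to a double bond. The methyl-bearing carbon at oxygen path joins C9 to C2 and O7 to C1: `Br[C:9]#[N+:8][O-:7].C[C:1](C)=[CH:2]c1ccccc1>>C[C:1]1(C)[O:7][N:8]=[C:9](Br)[C@H:2]1c1ccccc1`. The methyl-bearing carbon at carbon path joins C9 to C1 and O7 to C2: `Br[C:9]#[N+:8][O-:7].C[C:1](C)=[CH:2]c1ccccc1>>C[C:1]1(C)[C:9](Br)=[N:8][O:7][C@H:2]1c1ccccc1`. The ring atoms are the same five in both products, `C[C:1]1(C)[O:7][N:8]=[C:9](Br)[C@H:2]1c1ccccc1` and `C[C:1]1(C)[C:9](Br)=[N:8][O:7][C@H:2]1c1ccccc1`, and the bromine stays on C9. What differs is the neighbour of the two methyl groups' carbon in the ring.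

What would one guess from these structures alone? The forecaster reasoned that the phenyl group would push orbital amplitude toward C1 and that the two methyl groups would push it toward C2. The forecaster judged that these two pushes would roughly cancel. The forecaster thought that the space around each alkene carbon would have to decide the matter. It argued that the small oxygen O7 should pair with the encumbered C1. It reasoned that the bromine-bearing C9 would find C2 the more open partner. The forecaster expected that the methyl-bearing carbon at oxygen path would have the lower barrier. It also guessed a size for the gap between the two barriers.

Energies are given in electronic energy at ωB97M-V/def2-TZVP//B3LYP-D3(BJ)/def2-SVP in the gas phase, unless something else is named, and a barrier is counted from the separated molecules. The blind forecast that the methyl-bearing carbon at oxygen path would have the lower barrier holds: the barrier in electronic energy above the separated molecules at ωB97M-V/def2-TZVP//B3LYP-D3(BJ)/def2-SVP in the gas phase on the methyl-bearing carbon at carbon path, 12.7 kcal/mol, is higher than that on the methyl-bearing carbon at oxygen path, 9.3 kcal/mol. As to the size of the gap, the blind forecast of 2.5 kcal/mol for the gap by which the methyl-bearing carbon at oxygen path would lie below the other, both barriers taken in electronic energy above the separated molecules at ωB97M-V/def2-TZVP//B3LYP-D3(BJ)/def2-SVP in the gas phase, came out 0.9 kcal/mol too small, which counts as a hit.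

Now follow each path to its transition state. On both paths the reacting atoms form a ring of five atoms there. The saddle point of the first path shows lengths of 2.27 Å for C9-C2 and 2.44 Å for O7-C1 at the transition state of the methyl-bearing carbon at oxygen path. Its rival shows lengths of 2.28 Å for C9-C1 and 2.46 Å for O7-C2 at the transition state of the methyl-bearing carbon at carbon path. To judge how far these bonds have come, a measure is needed: the bond orders are of Wiberg's kind, in the IAO basis, at B3LYP-D3(BJ)/def2-SVP. By that measure, the two paths are about the same in the mean share of their change in bond order that the two forming bonds have made and the synchronicity, all at the transition state. As for the position along the reaction coordinate, the transition state is early in both paths.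

Now set the two barriers side by side: the barrier in electronic energy above the separated molecules at ωB97M-V/def2-TZVP//B3LYP-D3(BJ)/def2-SVP in the gas phase of the methyl-bearing carbon at oxygen path lies 3.4 kcal/mol below that of the methyl-bearing carbon at carbon path. With both in hand, the methyl-bearing carbon at oxygen path is favoured over the methyl-bearing carbon at carbon path, of the paths computed.

Next come the two ring products, each relaxed on its own: the reaction energy in electronic energy between the separate, relaxed molecules of the two sides at ωB97M-V/def2-TZVP//B3LYP-D3(BJ)/def2-SVP in the gas phase on the methyl-bearing carbon at carbon path, -58.5 kcal/mol, is higher than that on the methyl-bearing carbon at oxygen path, -60.8 kcal/mol. The same pair of saddle points also carries a second pair of barriers: the barrier in electronic energy above the separated molecules at B3LYP-D3(BJ)/def2-SVP in the gas phase on the methyl-bearing carbon at oxygen path, 4.3 kcal/mol, is lower than that on the methyl-bearing carbon at carbon path, 6.7 kcal/mol.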